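`COC(=O)c1ccc([C@@H:1]2[CH:6]=[CH:5][CH2:7]2)cc1>>COC(=O)c1ccc(/[CH:1]=[CH:6]/[CH:5]=[CH2:7])cc1`

`CC(C)(C)O[C@H:1]1[CH:6]=[CH:5][CH2:7]1>>CC(C)(C)O/[CH:1]=[CH:6]/[CH:5]=[CH2:7]`

As drawn, from left to right, either reaction is an electrocyclic ring opening of a cyclobutene.

Both reactants share one four-membered carbon ring, made up of C1, C6, C5 and C7, with a double bond between C6 and C5, a methylene group at C7 and a single hydrogen on C1. The same changes take place in the 4-(methoxycarbonyl)phenyl member and the tert-butoxy member. The ring bond C1-C7 breaks, and no new connection between atoms forms. C6-C5 drops to a single bond. C1-C6 rises to a double bond, and C5-C7 rises to a double bond. The one group that is changed stands on C1, an atom that loses a bond in the opening. In the 4-(methoxycarbonyl)phenyl member, C1 is joined to a benzene ring, and that ring carries a methyl ester group at the position opposite C1. In the tert-butoxy member, C1 is joined to the oxygen of a tert-butoxy group. Each product is an open chain of the four atoms C1, C6, C5 and C7, a diene that ends in a methylene group at C7 and carries the group on C1. It is drawn with that group trans to C5 across the C1-C6 double bond.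

One set of geometries, from B3LYP-D3(BJ)/def2-SVP, serves both levels; the two barriers have the same kind of zero: the reactant at its lowest located minimum; the barriers are given in electronic energy, in the gas phase; which barrier is the lower is said only for gaps over 1.0 kcal/mol.

The 4-(methoxycarbonyl)phenyl member's barrier stands at 27.5 kcal/mol and the tert-butoxy member's at 23.4 kcal/mol at B3LYP-D3(BJ)/def2-SVP: the tert-butoxy member has the lower barrier, by 4.1 kcal/mol.

At ωB97M-V/def2-TZVP one finds a barrier of 31.6 kcal/mol for the 4-(methoxycarbonyl)phenyl member and of 26.5 kcal/mol for the tert-butoxy member: the tert-butoxy member has the lower barrier, by 5.1 kcal/mol.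

Between B3LYP-D3(BJ)/def2-SVP and ωB97M-V/def2-TZVP the two barriers move by +4.1 kcal/mol (the 4-(methoxycarbonyl)phenyl member) and +3.1 kcal/mol (the tert-butoxy member); the gap, the tert-butoxy member's barrier less the 4-(methoxycarbonyl)phenyl member's, goes from -4.1 kcal/mol to -5.1 kcal/mol: a move of 1.0 kcal/mol.

Among 177 counted pairs that 120 reactions of the class form, a single barrier moves by a median of 2.3 kcal/mol, the gap of a pair by a median of 0.3 kcal/mol, signs left aside; eight of ten gaps stay within 1.1 kcal/mol; where the gap is called at B3LYP-D3(BJ)/def2-SVP, in 110 pairs, the order holds at ωB97M-V/def2-TZVP in 99, turns in none and is too close to call in 11; this pair is one of those counted.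

When a further pair of the class is taken up, the gap at ωB97M-V/def2-TZVP is estimated as the gap at B3LYP-D3(BJ)/def2-SVP, plus or minus 1.1 kcal/mol in eight cases of ten; a single barrier is another matter: its median move, 2.3 kcal/mol, is at least twice the gap's, 0.3 kcal/mol; these numbers are on the change of level alone, not on how true either level is.

Here the gap moves by 1.0 kcal/mol, which is within the allowance of 1.1 kcal/mol; the pair's order holds: the tert-butoxy member has the lower barrier at B3LYP-D3(BJ)/def2-SVP and at ωB97M-V/def2-TZVP.

How often such an estimate holds was counted on some computed cases of the class; for further cases it may hold less often.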